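The bonds to be made and broken stand in the labelled reaction `c1coc([C:13]2=[CH:9][CH2:6][CH2:12][CH:7]=[CH:11]2)c1.[CH2:3]=[CH2:4]>>c1coc(-[c:13]2[cH:11][cH:7][cH:12][cH:6][cH:9]2)c1.[CH3:3][CH3:4]`: H6-C3 and H12-C4 form, H6-C6 and C12-H12 break.

The step drawn here, read from left to right, is a transfer of two hydrogens from a dihydroarene to an alkene, drawn as one step.

What gives up the hydrogens? The molecule on the left of the drawing holds a six-membered carbon ring with two double bonds, C13-C9 and C7-C11, and C13 and C11 are direct neighbours in that ring. The two remaining ring atoms, C6 and C12, are saturated carbons bonded to each other. Each of them carries two hydrogens, and one of each pair is transferred: H6 on C6, H12 on C12.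

What sits at these atoms? C6 bears hydrogens and its ring neighbours C9 and C12; C12 bears hydrogens and its ring neighbours C6 and C7. The ring's one substituent is a furan ring on C13, attached through the furan carbon next to the oxygen. C13 carries no hydrogen.

What takes up the hydrogens? The partner is ethene, with no substituent: C3 and C4 are joined by a double bond, and each carries two hydrogens. H6 arrives at C3 and H12 at C4, one hydrogen on each carbon, and C3-C4 drops to a single bond.

What is new on the right? Ethane stands there, and the six-membered ring is now a benzene ring with the furan ring on C13. C6 and C12 each bear one hydrogen. C6-C12, C6-C9 and C12-C7 gain double-bond character, and the drawn double bonds C13-C9 and C7-C11 are now bonds of the benzene ring.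

Geometries from B3LYP-D3(BJ)/def2-SVP; on them electronic energies in the gas phase, barriers from the separated molecules. This step's barrier is 22.9 kcal/mol at B3LYP-D3(BJ)/def2-SVP and 34.2 kcal/mol at ωB97M-V/def2-TZVP: it moves by +11.3 kcal/mol. Over 33 steps of the class, computed alike, that change has a median of +11.4 kcal/mol; its middle eight tenths run from +10.8 kcal/mol to +11.9 kcal/mol: this step lies inside that span. The barrier at B3LYP-D3(BJ)/def2-SVP with the class's median added came within 0.6 kcal/mol of the barrier at ωB97M-V/def2-TZVP in eight of ten or more of these steps: allow for as much on a next step of the class. This step's own sum, 34.3 kcal/mol, misses its barrier at ωB97M-V/def2-TZVP by 0.1 kcal/mol: within the allowance; taken as it is, the barrier at B3LYP-D3(BJ)/def2-SVP misses that at ωB97M-V/def2-TZVP by 11.3 kcal/mol; this step is one of the 33 steps counted.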